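What sits at the reacting atoms can be read straight off the drawing: `[N-:6]=[N+:9]=[O:5].CC(=O)O[C:2]1=[CH:4]CCCC1>>CC(=O)O[C@:2]12CCCC[C@H:4]1[N:6]=[N:9][O:5]2`. The step drawn here, read from left to right, is a 1,3-dipolar cycloaddition of nitrous oxide to an alkene. The alkene `CC(=O)O[C:2]1=[CH:4]CCCC1` is a six-membered carbon ring with its double bond between C2 and C4. C2 carries the acetoxy group through the ester oxygen, along with a ring methylene, and has no hydrogen; C4 carries one hydrogen and the other ring methylene. Nitrous oxide `[N-:6]=[N+:9]=[O:5]` is a chain of three atoms, with the negative charge drawn on the terminal N6, the positive charge on the central N9, and O5 at the other end. O5-C2 forms at the carbon with the acetoxy group, and N6-C4 forms at the carbon with the hydrogen. C2-C4 drops to a single bond, and O5-N9 drops to a single bond. New in the product is a five-membered ring fused to the carbon ring along C2-C4, with no formal charges left: C2 now bears the acetoxy group and O5, and C4 bears its hydrogen and N6. On geometries from B3LYP-D3(BJ)/def2-SVP throughout: electronic energies in the gas phase, with barriers from the separated molecules. The barrier of this step: 24.7 kcal/mol at B3LYP-D3(BJ)/def2-SVP; 29.0 kcal/mol at B3LYP-D3(BJ)/def2-TZVP; the move, +4.3 kcal/mol. In its class the 284 steps computed alike have a median move of +3.4 kcal/mol; eight of ten moves range from +3.0 kcal/mol to +4.0 kcal/mol: this step lies over the upper end of that span. For a next step computed alike expect the barrier at B3LYP-D3(BJ)/def2-TZVP within 0.6 kcal/mol of its barrier at B3LYP-D3(BJ)/def2-SVP plus the class's median: for eight of ten or more of the counted steps the allowance was enough. Before anything is added, this step's two barriers stand 4.3 kcal/mol apart; after the median is added the sum, 28.1 kcal/mol, stands 0.9 kcal/mol away, outside the allowance. The 284 steps counted include this step.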